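Start with what is drawn: `[CH2:4]=[N+:7]=[N-:5].C[C:1]#[C:6]C(F)F>>C[C:1]1=[C:6](C(F)F)[N:5]=[N:7][CH2:4]1`. The alkyne carbons are C1 and C6, and in the product they are joined by a double bond inside the ring. C1 carries a methyl group in both reactions. C6 carries the group that is changed: difluoromethyl in `C[C:1]#[C:6]C(F)F` and 3-fluorophenyl in `C[C:1]#[C:6]c1cccc(F)c1`. The partner is `[CH2:4]=[N+:7]=[N-:5]` both times. Its carbon C4 goes onto C1 and its end nitrogen N5 goes onto C6, so two bonds form and a five-membered ring closes, while the C4-N7 double bond drops to a single bond. The changed group sits directly on C6, an atom that takes on a new bond.

The forecaster reasoned that the dipole would attack as a nucleophile, so that the empty orbital of the alkyne should govern its reactivity. One would expect the difluoromethyl group on C6 to pull electron density out of the triple bond and to lower that orbital. The forecaster thought the 3-fluorophenyl group would lower it through conjugation with a weak added pull from the meta fluorine. The forecaster concluded that the difluoromethyl alkyne would be the more electron-poor partner with the lower barrier from the complex. It guessed a definite size for the gap between the two barriers.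

Now the barriers. Unless something else is named, barriers are counted from the complex of the two partners and given in electronic energy, in the gas phase, at ωB97M-V/def2-TZVP//B3LYP-D3(BJ)/def2-SVP. The blind forecast that the difluoromethyl member would have the lower barrier holds: the barrier in electronic energy above the complex of the two partners at ωB97M-V/def2-TZVP//B3LYP-D3(BJ)/def2-SVP in the gas phase for the 3-fluorophenyl member, 22.5 kcal/mol, is higher than that for the difluoromethyl member, 19.0 kcal/mol. Next, the size of the gap: the blind forecast of 2.0 kcal/mol for the gap by which the difluoromethyl member would lie below the other, both barriers taken in electronic energy above the complex of the two partners at ωB97M-V/def2-TZVP//B3LYP-D3(BJ)/def2-SVP in the gas phase, came out 1.5 kcal/mol too small, which counts as a hit. From one member to the other, the calculation has it this way: the barrier in electronic energy above the complex of the two partners at ωB97M-V/def2-TZVP//B3LYP-D3(BJ)/def2-SVP in the gas phase of the 3-fluorophenyl member lies 3.5 kcal/mol above that of the difluoromethyl member.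

Now the two transition states, where the reacting atoms form a ring of five atoms in each member. Bond orders are Wiberg bond orders in the IAO basis, at B3LYP-D3(BJ)/def2-SVP. The bond at the changed position is N5-C6, and its partner bond is C4-C1 at the methyl-bearing carbon. How far has each come at the transition state? In the calculation, the two members are about the same in the mean share of their change in bond order that the two forming bonds have made, the share of its change in bond order that C4-C1 has made and the share of its change in bond order that N5-C6 has made, all at the transition state. On position along the path, the transition state is early in both members. How evenly do the two new bonds grow? The synchronicity at the transition state of the difluoromethyl member, 0.81, is larger than that at the transition state of the 3-fluorophenyl member, 0.71.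

Where does the step end? The reaction energy in electronic energy between the minima at the two ends of the path at ωB97M-V/def2-TZVP//B3LYP-D3(BJ)/def2-SVP in the gas phase for the 3-fluorophenyl member, -51.7 kcal/mol, is higher than that for the difluoromethyl member, -54.7 kcal/mol.

The difluoromethyl member also has a 17.8 kcal/mol barrier in electronic energy above the complex of the two partners at B3LYP-D3(BJ)/def2-SVP in the gas phase for the difluoromethyl member. The other member shows a 20.4 kcal/mol barrier in electronic energy above the complex of the two partners at B3LYP-D3(BJ)/def2-SVP in the gas phase for the 3-fluorophenyl member.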